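Which groups sit on or next to the reacting atoms? The reaction as drawn is `Fc1ccccc1[C:9]1=[CH:3][CH2:6][S:2][CH:1]=[CH:7]1>>Fc1ccccc1/[C:9]([CH:3]=[CH2:6])=[CH:7]/[CH:1]=[S:2]`.

As drawn, from left to right, this step is a six-electron ring opening of a 2H-thiopyran, in which the bond from sulfur to the saturated ring carbon breaks, to an open-chain thiocarbonyl compound with a cis middle double bond.

What does the reactant carry at these atoms? Its ring has six members, five carbons and one sulfur. C6 is a methylene carbon and stands between S2 and C3, while C1 stands on the other side of S2 and bears one hydrogen. C3 and C7 each bear one hydrogen as well. C9 carries the aryl group, a phenyl ring with fluorine on the ortho carbon, and C9 lies three ring bonds from S2 in either direction.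

What is the product? It is an open chain with sulfur at one end and the methylene carbon C6 at the other. Sulfur has C1 as its one bonding partner there, and the aryl group hangs from C9 within the chain.

Which bonds are gone, and which are new? S2-C6 breaks, and this opens the ring. Between the two ends of the chain, the drawn bonds then change their order. S2-C1 rises to a double bond, C6-C3 rises to a double bond, and C9-C7 rises to a double bond. C3-C9 drops to a single bond, and C7-C1 drops to a single bond.

For both reaction energies the reactant side's energy is taken off the product side's: a difference between the reactant and the product, each at its lowest located minimum; the level is B3LYP-D3(BJ)/def2-SVP in the gas phase, for geometries and harmonic frequencies too; throughout this class one molecule becomes another; each species counts as an ideal gas at 1 atm, 298.15 K.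

The correction of this step is -2.2 kcal/mol: its reaction energy is 14.7 kcal/mol in electronic energy and 12.5 kcal/mol in free energy.

The entropy term alone comes to -1.9 kcal/mol: as many molecules leave as entered, and what changes is mostly vibration; beside the entropy term stands -0.3 kcal/mol of zero-point energy and thermal enthalpy.

Over 14,077 computed steps of every class in which one molecule becomes another (up to 26 non-hydrogen atoms), the corrections have their median at 0.0 kcal/mol; -1.7 kcal/mol to +2.8 kcal/mol holds four in five; where no class is known, nothing is added to the electronic reaction energy; keep a margin of 2.8 kcal/mol.

-2.8 kcal/mol is the median correction of 290 counted steps of this one class; four in five of them lie from -3.5 kcal/mol to -2.0 kcal/mol; this step lies inside that range.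

The reaction energy in free energy of a further step of this class is estimated by its electronic reaction energy less 2.8 kcal/mol, the margin being 0.8 kcal/mol (how far that range reaches from its median); the margins told here describe the correction's spread, not the reaction energy's accuracy.

Here the rule by the count of molecules leaves 14.7 kcal/mol as it stands, and the calculation gives 12.5 kcal/mol: a gap of 2.2 kcal/mol, inside that rule's margin of 2.8 kcal/mol.

By the class's rule the estimate is 14.7 kcal/mol less 2.8 kcal/mol, or 11.9 kcal/mol: a gap of 0.6 kcal/mol to the computed 12.5 kcal/mol, inside that rule's margin of 0.8 kcal/mol; of the two the class's rule lands nearer.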